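`O=[C:9]=[C:7](Cl)Cl.C1[CH:1]=[CH:5]1`

Two chlorines sit on C7, next to the ketene carbon C9 with its oxygen, and on the other partner the alkene carbons C1 and C5 each carry one hydrogen and share a methylene group: `O=[C:9]=[C:7](Cl)Cl.C1[CH:1]=[CH:5]1>>O=[C:9]1[C:7](Cl)(Cl)[C@@H:5]2C[C@H:1]12`. The step drawn here, read from left to right, is a [2+2] cycloaddition of a ketene with an alkene to a cyclobutanone. On the left stand two molecules: the ketene, in which C7 is double-bonded to C9 and C9 is double-bonded to oxygen, and a three-membered carbon ring whose double bond is C1-C5. On the right stands one molecule, a four-membered ring of C9, C7, C5 and C1 with the ketone at C9, and a three-membered ring fused to it along C1-C5. Two bonds form, C7-C5 and C9-C1, and these close the four-membered ring. C7-C9 drops to a single bond, and C1-C5 drops to a single bond. Both levels are run on one set of geometries, from B3LYP-D3(BJ)/def2-SVP; all energies are electronic energies in the gas phase; reaction energies are differences between the separate, relaxed molecules of the two sides. At B3LYP-D3(BJ)/def2-SVP this step's reaction energy is -67.1 kcal/mol; at B3LYP-D3(BJ)/def2-TZVP it is -61.6 kcal/mol, a shift of +5.5 kcal/mol. In this class, with 85 steps counted, shifts run from +5.6 kcal/mol to +7.1 kcal/mol in eight cases of ten, with a median of +6.3 kcal/mol; this step is among those counted and lies under that span. On a further step of the class, add 6.3 kcal/mol to its reaction energy at B3LYP-D3(BJ)/def2-SVP to estimate the one at B3LYP-D3(BJ)/def2-TZVP; 0.8 kcal/mol is the margin, that span's farthest reach from its median; the margin is on the shift between the two levels alone, not on how accurate either level is. Worked on this step, -67.1 kcal/mol plus 6.3 kcal/mol makes -60.8 kcal/mol, where B3LYP-D3(BJ)/def2-TZVP gives -61.6 kcal/mol; the two values lie 0.8 kcal/mol apart, inside the margin; since the margin is the span's longer side, a step beyond the end nearer the median can still lie inside it.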